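The bonds to be made and broken carry their atom labels in the drawing: `CC(=O)c1ccc([CH2:8][S:5][S@@:2](C)=[O:3])cc1>>CC(=O)c1ccc([CH:8]=[S:5])cc1.C[S:2][OH:3]`. As drawn, from left to right, this step is a syn elimination of a thiosulfinate over five centres, giving a thiocarbonyl compound and a sulfenic acid. H8-O3 is the new bond, and H8-C8 and S5-S2 are lost. Hydrogen H8 passes from C8 to O3, and the five centres are C8, H8, O3, S2 and S5. On the left stands one molecule, the thiosulfinate. Its benzene ring bears an acetyl group and, para to it, the methylene carbon C8, which carries H8, a second hydrogen and S5. S5 is bonded to C8 and to S2. S2 carries a methyl group and O3, and it is a stereocentre as drawn. On the right stand two molecules. The thiocarbonyl compound is `CC(=O)c1ccc([CH:8]=[S:5])cc1`, with the acetyl group para to C8. C8-S5 rises to a double bond, and S5 is a terminal atom, bonded to C8 alone. C8 carries the aryl ring and one hydrogen. The sulfenic acid is `C[S:2][OH:3]`. S2-O3 drops to a single bond, and O3 now carries the former H8. S2 has two neighbours, the methyl carbon and O3, and it is no longer a stereocentre. The comparison is of electronic energies in the gas phase; the two levels differ in how the energy is computed, not in the structures: the geometries are those of B3LYP-D3(BJ)/def2-SVP; by reaction energy is meant the difference between the separate, relaxed molecules of the two sides. For this step the calculation gives a reaction energy of 13.6 kcal/mol at B3LYP-D3(BJ)/def2-SVP and of 19.7 kcal/mol at ωB97M-V/def2-TZVP; the shift is +6.1 kcal/mol. In this class, with 83 steps counted, the median shift is +4.9 kcal/mol, with eight of ten between +2.8 kcal/mol and +6.3 kcal/mol; this step, one of those counted, lies inside that span. For a further step of this class, the reaction energy at ωB97M-V/def2-TZVP is estimated as the one at B3LYP-D3(BJ)/def2-SVP plus 4.9 kcal/mol, allowing 2.1 kcal/mol, as far as that span reaches from the median; the margin is on the shift between the two levels alone, not on how accurate either level is. Applied to this step, the rule turns 13.6 kcal/mol into 18.5 kcal/mol (plus 4.9 kcal/mol); at ωB97M-V/def2-TZVP the calculation gives 19.7 kcal/mol; the two values lie 1.2 kcal/mol apart, inside the margin.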